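`[CH:8]#[N+:1][O-:3].COC[CH:7]=[CH2:5]>>COC[C@@H:7]1[CH:8]=[N:1][O:3][CH2:5]1`

`[CH:8]#[N+:1][O-:3].CS[CH:7]=[CH2:5]>>CS[C@H:7]1[CH:8]=[N:1][O:3][CH2:5]1`

Taken from left to right as drawn, the one reaction is a 1,3-dipolar cycloaddition of a nitrile oxide to an alkene and so is the other.

The methoxymethyl member and the methylthio member share one left-hand partner, the nitrile oxide `[CH:8]#[N+:1][O-:3]`, its chain running C8, N1, O3 with a formal plus charge on N1 and a formal minus charge on O3. Beside it stands an alkene with the double bond C7-C5, where C5 is a methylene end: `[CH2:5]=[CH:7]COC` in the methoxymethyl member, `[CH2:5]=[CH:7]SC` in the methylthio member. The right-hand side is one molecule in each case, `COC[C@@H:7]1[CH:8]=[N:1][O:3][CH2:5]1` and `CS[C@H:7]1[CH:8]=[N:1][O:3][CH2:5]1`, with a five-membered ring of C7, C8, N1, O3 and C5. Its new bonds are C8-C7 and O3-C5. C8-N1 is triple on the left and double on the right, C7-C5 drops to a single bond, and the formal charges are gone. The changed group sits on C7, an atom whose bonds change, on both sides: the methoxymethyl group joined through its carbon, with its oxygen two bonds from C7, the methylthio group joined through its sulfur.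

Lower means more negative or less positive, and a lower member is named only where the two differ by more than 1.0 kcal/mol; one definition serves both members: right-hand side less left-hand side, taken between the separate, relaxed molecules of the two sides; the same structures, those optimised at B3LYP-D3(BJ)/def2-SVP, are used at both levels; neither the kind of energy nor the medium changes: each number is an electronic reaction energy in the gas phase.

At B3LYP/def2-SVP the reaction energy of the methoxymethyl member is -38.8 kcal/mol and that of the methylthio member -35.9 kcal/mol; the two differ by 2.9 kcal/mol, with the methoxymethyl member the lower.

The methoxymethyl member has a reaction energy of -43.2 kcal/mol at B3LYP-D3(BJ)/def2-SVP, the methylthio member one of -41.3 kcal/mol; the difference comes to 1.9 kcal/mol, and the lower value belongs to the methoxymethyl member.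

Subtracting the methoxymethyl member's reaction energy from the methylthio member's gives the energy of a formal exchange: the methylthio member's reaction forwards, the methoxymethyl member's backwards.

Between B3LYP/def2-SVP and B3LYP-D3(BJ)/def2-SVP the shifts in reaction energy are -4.4 kcal/mol for the methoxymethyl member, -5.4 kcal/mol for the methylthio member; the difference was +2.9 kcal/mol and becomes +1.9 kcal/mol: a change of 1.0 kcal/mol.

From 961 reactions of this class 865 pairs were formed and counted: 0.6 kcal/mol is the median size of a difference's change, 7.4 kcal/mol that of a reaction energy's shift; in eight pairs out of ten the change is 1.3 kcal/mol or less; for the 597 pairs that can be ranked at B3LYP/def2-SVP, the ranking at B3LYP-D3(BJ)/def2-SVP is the same in 528, reversed in 8 and too close to call in 61; this pair is part of that count.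

In the case of one more pair from this class, take the difference at B3LYP-D3(BJ)/def2-SVP to be its value at B3LYP/def2-SVP: within 1.3 kcal/mol of that value eight times out of ten; in 528 of the 597 ranked pairs the lower member stays the same; one reaction energy alone shifts by 7.4 kcal/mol in the median, at least double the 0.6 kcal/mol of a difference; what is measured is the change of level, not the error of either level.

For this pair the rule is off by 1.0 kcal/mol, a miss within the 1.3 kcal/mol that covers eight pairs in ten; and the methoxymethyl member keeps the lower reaction energy from B3LYP/def2-SVP to B3LYP-D3(BJ)/def2-SVP.

How often such an estimate holds was counted on some computed cases of the class; for further cases it may hold less often.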